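Two bonds have to be made and one broken in `C[C:8]#[CH:5].COC(OC)[S:4][OH:2]>>COC(OC)[S@@:4]([C:8](C)=[CH2:5])=[O:2]`: O2-H2 breaks, C5-H2 forms as H2 passes to the terminal alkyne carbon C5, and C8-S4 forms between the sulfur and the inner alkyne carbon C8. One reactant is propyne, a terminal alkyne with a triple bond between C5 and C8. C5 stands at the end of the chain and carries one hydrogen, and C8 carries a methyl group. The other reactant is a sulfenic acid, in which S4 has two neighbours: O2, which carries H2, and a carbon that bears two methoxy groups and one hydrogen. The product is a sulfoxide, formed from the two reactants with no atom lost. In it, S4 bears C8 and a doubly bonded O2, and S4 is drawn with a defined configuration. C5-C8 is now a double bond, and C5 is a terminal methylene carbon, with the former H2 as one of its two hydrogens.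
A card (a summary in numbers, counted over reactions of one class) of this reaction's class rests on 37 reactions that we have computed ourselves; each is, as drawn, a syn addition of a sulfenic acid to an alkyne over five centres, giving the vinyl sulfoxide; they all pair ethyne with a sulfenic acid, or a terminal alkyne with methanesulfenic acid or another sulfenic acid; their size: 10 to 16 non-hydrogen atoms in all. The card's reactions differ from one another in the group on the triple bond and the group on the sulfur of a sulfenic acid. Energies are electronic energies at ωB97M-V/def2-TZVP//B3LYP-D3(BJ)/def2-SVP in the gas phase; a barrier counts from the separated molecules. On the card the middle eight tenths of the barriers run from 11.6 kcal/mol to 16.1 kcal/mol, around a median of 13.1 kcal/mol. For a member left out, the estimate by the others' median lies 1.6 kcal/mol from its calculated barrier on the mean; it comes within two kcal/mol for 73% of the members. The estimate for this reaction is 13.0 kcal/mol: the median of the members beside it. For this reaction the calculation gives a barrier of 15.6 kcal/mol. Of the card's barriers eight in ten fill a range, and this one lies inside it. The estimate stands 2.6 kcal/mol too low, which is larger than the 1.6 kcal/mol that the card errs by on the mean. At the saddle point, eight of ten of the card's reactions show C5-H2 at 1.38 Å to 1.49 Å; estimate 1.44 Å, calculation 1.43 Å; eight of ten of the card's reactions show C8-S4 at 2.36 Å to 2.46 Å; estimate 2.39 Å, calculation 2.41 Å; eight of ten of the card's reactions show O2-H2 at 1.13 Å to 1.21 Å; estimate 1.17 Å, calculation 1.17 Å.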